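What could the forecaster see, and what was hidden from it? It saw the two structures, `N[C:8](=[CH2:1])[NH:6][NH:4][CH3:7]` and `N/[C:8]([CH2:1][CH3:7])=[NH+:6]/[NH-:4]`, the list of bonds that change, and the method to be used. It saw no energy, no length and no frequency. From the drawings alone anyone can read the task of the step. The methyl carbon C7 sits on the terminal hydrazine nitrogen N4. C7-N4 breaks. C7-C1 forms, which turns the methylene end into an ethyl chain. The product is drawn with a positive formal charge on N6 and a negative one on N4.

How did the forecaster get from there to its guesses? The forecaster reasoned that a saturated carbon migrates reluctantly, because it has no lone pair to help and must be partly detached at the saddle point. It thought that the nitrogen lone pairs would ease the breaking bond somewhat. The forecaster argued that the charge separation drawn in the product should be costly without a surrounding medium, and it expected a demanding barrier on both counts. The forecaster concluded that a saddle point on the way to such a product should be late. It expected the methyl carbon to hang between N4 and C1 on two stretched partial bonds, with the forming bond guessed the slightly longer one.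

What has to be known before any of this can be weighed? To begin with, whether there is one saddle point joining the two structures. The optimised saddle point has a single imaginary frequency of 577i cm-1, and the path has a single stage.

Next, where is the methyl carbon at that point? For the bond to the methylene carbon the optimised geometry has C7-C1 measuring 2.27 Å at the transition state, against C7-C1 measuring 1.54 Å at the product end of the path. The blind forecast of 2.20 Å for C7-C1 at the transition state is 0.07 Å shorter than the calculated value and counts as a hit. The bond to nitrogen starts with C7-N4 measuring 1.46 Å at the reactant end of the path, and at the saddle the calculation finds C7-N4 measuring 2.25 Å at the transition state. On this second distance, the forecast of 2.05 Å for C7-N4 is 0.20 Å shorter than the calculated value.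

Lengths alone do not say how much bonding is left, and a second yardstick is needed; by bond order is meant the Wiberg bond order in the IAO basis, by charge the IAO charge, at B3LYP-D3(BJ)/def2-SVP. The methyl carbon keeps a bond order of 0.48 for C7-N4 at the transition state and has a bond order of 0.46 for C7-C1. Counted as progress, C7-C1 has made 45% of its change in bond order, and C7-N4 has made 54% of its change in bond order. The skeleton between the two ends shows a bond order of 1.41 for C8-C1 and a bond order of 1.23 for N6-C8. Where along the path does that place the saddle point? On average the two forming and breaking bonds stand at 50% of their change in bond order. As to its position, the blind forecast that the transition state would be late does not hold: this is a central transition state.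

What remains is the height, and a height needs a convention: the level is ωB97M-V/def2-TZVP//B3LYP-D3(BJ)/def2-SVP in the gas phase and the energies are given in electronic energy, unless something else is named; a barrier is counted from the minimum at the reactant end of the path. How does the answer depend on the functional chosen? On the level of the geometry itself the climb comes out as a barrier of 67.9 kcal/mol in electronic energy above the minimum at the reactant end of the path at B3LYP-D3(BJ)/def2-SVP in the gas phase. A second functional on the same geometries yields a barrier of 74.0 kcal/mol in electronic energy above the minimum at the reactant end of the path at M06-2X/def2-TZVP//B3LYP-D3(BJ)/def2-SVP in the gas phase. The product minimum lies at a reaction energy of 15.8 kcal/mol in electronic energy between the minima at the two ends of the path at ωB97M-V/def2-TZVP//B3LYP-D3(BJ)/def2-SVP in the gas phase. A third functional on these geometries yields a barrier of 73.0 kcal/mol in electronic energy above the minimum at the reactant end of the path at ωB97M-V/def2-TZVP//B3LYP-D3(BJ)/def2-SVP in the gas phase. For the height, then, the blind forecast of 42.0 kcal/mol for the barrier in electronic energy above the minimum at the reactant end of the path at ωB97M-V/def2-TZVP//B3LYP-D3(BJ)/def2-SVP in the gas phase lies 31.0 kcal/mol under the calculated value.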